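How much does the barrier of this step depend on the level of theory?

Let us start from the drawing, `Br[C:7]([CH:6]=[CH2:8])=[CH2:2].CCC(=O)/[CH:4]=[CH:1]\C>>CCC(=O)[C@H:4]1[CH2:8][CH:6]=[C:7](Br)[CH2:2][C@H:1]1C`. On the left, bromine sits on C7, an inner carbon of the chain C2, C7, C6, C8, and C2 is the methylene end next to it. C8 is the other end, bonded to C6. In the second molecule, the double bond C4-C1 carries the propanoyl group on C4 and a methyl group on C1. Reading across the arrow, C8-C4 forms and C2-C1 forms, so a six-membered ring closes in the product, with bromine still on C7. C6-C7 rises to a double bond. C8-C6 drops to a single bond, C7-C2 drops to a single bond, and C4-C1 drops to a single bond.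

The step drawn here, read from left to right, is a Diels-Alder reaction.

The saddle point is endo in shape, with the reacting atoms in a ring of six atoms. It and the minima on both sides were optimised at B3LYP-D3(BJ)/def2-SVP, and each further level is a single point on those structures. Two questions are open. How high is the barrier at that level, and what do the other levels give?

The setting, unless another is named: electronic energy, B3LYP-D3(BJ)/def2-SVP, the gas phase, with a barrier measured from the separated molecules.

The calculation gives a 12.4 kcal/mol barrier at B3LYP-D3(BJ)/def2-SVP in the gas phase, in electronic energy, above the separated molecules. Between the two sides of the step lies a reaction energy of -45.1 kcal/mol at B3LYP-D3(BJ)/def2-SVP in the gas phase, in electronic energy, between the separate, relaxed molecules of the two sides.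

Now keep the basis set and take the next name: on the same geometries we find a 24.1 kcal/mol barrier at B3LYP/def2-SVP//B3LYP-D3(BJ)/def2-SVP in the gas phase, in electronic energy, above the separated molecules. For the two sides the same geometries bring a reaction energy of -35.9 kcal/mol at B3LYP/def2-SVP//B3LYP-D3(BJ)/def2-SVP in the gas phase, in electronic energy, between the separate, relaxed molecules of the two sides. How far is that barrier from the one we began with? Set against B3LYP-D3(BJ)/def2-SVP, B3LYP/def2-SVP//B3LYP-D3(BJ)/def2-SVP raises the barrier, counted from the separated molecules, by 11.7 kcal/mol; both barriers are in electronic energy in the gas phase.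

The last name has another functional and another basis set, and on the same geometries we find a 13.5 kcal/mol barrier at PBE0-D3(BJ)/def2-TZVP//B3LYP-D3(BJ)/def2-SVP in the gas phase, in electronic energy, above the separated molecules. The two sides of the step are separated by a reaction energy of -49.8 kcal/mol at PBE0-D3(BJ)/def2-TZVP//B3LYP-D3(BJ)/def2-SVP in the gas phase, in electronic energy, between the separate, relaxed molecules of the two sides. And the distance from our starting barrier? Set against B3LYP-D3(BJ)/def2-SVP, PBE0-D3(BJ)/def2-TZVP//B3LYP-D3(BJ)/def2-SVP raises the barrier, counted from the separated molecules, by 1.1 kcal/mol; both barriers are in electronic energy in the gas phase.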